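How far apart do the two barriers of one saddle point stand for this step, and what margin do I keep on a further step of its class?

Start with the drawing: `[N-:7]=[N+:2]=[O:1].CCOC(=O)C[C:3]#[CH:4]>>CCOC(=O)C[c:3]1[o:1][n:2][n:7][cH:4]1`. In `[CH:4]#[C:3]CC(=O)OCC` the reacting atoms are the two carbons of a triple bond at the end of the chain. C4 carries a hydrogen. C3 carries a methylene group, and that methylene group is joined to the carbonyl carbon of an ethyl ester group. The partner, `[N-:7]=[N+:2]=[O:1]`, is a chain of three atoms with no substituent: O1 at one end, N2 in the middle with a formal positive charge, and N7 at the other end with a formal negative charge.

As drawn, from left to right, this step is a 1,3-dipolar cycloaddition of nitrous oxide to an alkyne.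

Two bonds form: O1-C3 joins the oxygen end to the carbon with the methylene group, and N7-C4 joins the nitrogen end to the carbon with the hydrogen. C3-C4 drops to a double bond, and O1-N2 drops to a single bond. What is new in the product is a five-membered ring holding one oxygen, two nitrogens and two carbons, with O1 and the methylene group on C3, and N7 and the hydrogen on C4.

The class here is one where two molecules meet at the saddle point; the barriers stand above the separated molecules, and B3LYP-D3(BJ)/def2-SVP supplied energies, geometries and harmonic frequencies, for ideal gases at 298.15 K, 1 atm each. The Gibbs free energy of activation is the electronic barrier plus the changes in zero-point energy and thermal enthalpy, plus the entropy term, which is minus the temperature times the change in entropy. This step's barrier goes from 22.0 kcal/mol in electronic energy to 33.8 kcal/mol in free energy: by +11.8 kcal/mol. By itself the entropy term is +11.6 kcal/mol: two molecules that moved freely are one unit at the saddle point, and that motion is now vibration. A median correction of +11.0 kcal/mol comes from 119 counted steps of the class; the range +10.5 kcal/mol to +12.3 kcal/mol covers four of five; the step told here lies inside that range. The rule to carry over: electronic barrier plus 11.0 kcal/mol gives the barrier in free energy, within 1.3 kcal/mol for at least four in five counted steps. Checked on this step itself: 33.0 kcal/mol from the rule, 33.8 kcal/mol from the calculation, a distance of 0.8 kcal/mol, inside the margin.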